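Which way round does this azide add across this alkene, and what barrier does each orientation have?

Start with the groups on the atoms that will react. The azide `N#CC[N:1]=[N+:2]=[N-:6]` carries a cyanomethyl group on N1, N2 stands in the middle, and N6 at the far end bears no substituent. The alkene `C[C:3](C)=[CH:9]C1CC1` has two methyl groups on C3, while C9 bears a cyclopropyl group and one hydrogen.

Each end of the azide can bond to either end of the alkene, and that gives two orientations. The methyl-bearing carbon at substituted nitrogen path, drawn as `N#CC[N:1]=[N+:2]=[N-:6].C[C:3](C)=[CH:9]C1CC1>>C[C:3]1(C)[N:1](CC#N)[N:2]=[N:6][C@@H:9]1C1CC1`, forms N1-C3 and N6-C9. The methyl-bearing carbon at terminal nitrogen path, drawn as `N#CC[N:1]=[N+:2]=[N-:6].C[C:3](C)=[CH:9]C1CC1>>C[C:3]1(C)[N:6]=[N:2][N:1](CC#N)[C@H:9]1C1CC1`, forms N1-C9 and N6-C3. Two bonds form on each path, and the same atoms make up the new five-membered ring. On both paths C3-C9 drops to a single bond, and N1-N2 drops to a single bond as well. The two paths differ only in which carbon meets which nitrogen.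

What would one expect from the structures alone? The forecaster reasoned that the cyanomethyl group would pull electron density out of the azide and make N6 the end that accepts electrons from the alkene. It reasoned that the two methyl groups on C3 would push electron density toward C9. The cyclopropyl group was thought to leave C9 as the carbon best able to start a bond to N6. The forecaster argued that positive character should then build at C3, where two methyl groups would stabilize a tertiary center. The rival orientation would reverse that polarity match and put the developing positive charge on C9. The forecaster thought that the dimethyl carbon next to the nitrogen with the cyanomethyl group would trim the margin. The forecaster expected that the methyl-bearing carbon at substituted nitrogen path would have the lower barrier, and it guessed a figure for the gap.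

Energies are given in electronic energy at ωB97M-V/def2-TZVP//B3LYP-D3(BJ)/def2-SVP in the gas phase and a barrier is counted from the separated molecules, unless something else is named. The blind forecast that the methyl-bearing carbon at substituted nitrogen path would have the lower barrier does not hold: the barrier in electronic energy above the separated molecules at ωB97M-V/def2-TZVP//B3LYP-D3(BJ)/def2-SVP in the gas phase on the methyl-bearing carbon at substituted nitrogen path, 19.4 kcal/mol, is higher than that on the methyl-bearing carbon at terminal nitrogen path, 17.6 kcal/mol. As to the size of the gap, the blind forecast of 2.0 kcal/mol for the gap by which the methyl-bearing carbon at substituted nitrogen path would lie below the other, both barriers taken in electronic energy above the separated molecules at ωB97M-V/def2-TZVP//B3LYP-D3(BJ)/def2-SVP in the gas phase, came out 3.8 kcal/mol too large.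

Now set the two paths against each other. The methyl-bearing carbon at terminal nitrogen path is favoured over the methyl-bearing carbon at substituted nitrogen path, of the paths computed, and the barrier in electronic energy above the separated molecules at ωB97M-V/def2-TZVP//B3LYP-D3(BJ)/def2-SVP in the gas phase of the methyl-bearing carbon at substituted nitrogen path lies 1.8 kcal/mol above that of the methyl-bearing carbon at terminal nitrogen path.

What do the transition states themselves look like? The bond orders are of Wiberg's kind, in the IAO basis and the charges are IAO charges, at B3LYP-D3(BJ)/def2-SVP. Both hold the reacting atoms in a ring of five atoms. The transition state is early in both paths.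

Take the forming bonds one path at a time. N1-C3 has made 28% of its change in bond order at the transition state of the methyl-bearing carbon at substituted nitrogen path, and N6-C9 has made 37% of its change in bond order. Across the fork, N1-C9 has made 28% of its change in bond order at the transition state of the methyl-bearing carbon at terminal nitrogen path, and N6-C3 has made 36% of its change in bond order.

How is charge shared out at these saddle points? At the nitrogen ends, the two paths are about the same in the charge on N1 and the charge on N6, all at the transition state. The alkene carbons are the place to look next. One path has a charge of 0.09 e on C3 at the transition state of the methyl-bearing carbon at substituted nitrogen path and a charge of -0.14 e on C9. The other path has a charge of 0.03 e on C3 at the transition state of the methyl-bearing carbon at terminal nitrogen path and a charge of -0.09 e on C9.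

Then come the two ring products, `CC1(C)[C@@H](C2CC2)N=NN1CC#N` and `CC1(C)N=NN(CC#N)[C@H]1C1CC1`. For this pair, the reaction energy in electronic energy between the separate, relaxed molecules of the two sides at ωB97M-V/def2-TZVP//B3LYP-D3(BJ)/def2-SVP in the gas phase on the methyl-bearing carbon at substituted nitrogen path, -34.2 kcal/mol, is higher than that on the methyl-bearing carbon at terminal nitrogen path, -38.1 kcal/mol.

One more comparison closes the answer. The barrier in electronic energy above the separated molecules at B3LYP-D3(BJ)/def2-SVP in the gas phase on the methyl-bearing carbon at substituted nitrogen path, 12.8 kcal/mol, is higher than that on the methyl-bearing carbon at terminal nitrogen path, 11.1 kcal/mol.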